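`C[C:9](=[O:2])[SiH2:6]c1ccccn1`

Note to self, one step only, starting from the drawing. C9 is a carbonyl carbon with a methyl group on one side and Si6 on the other, and O2 is its double-bonded partner. Si6 carries two hydrogens and a pyridine ring, attached through the ring carbon next to the nitrogen.

The step as drawn: `C[C:9](=[O:2])[SiH2:6]c1ccccn1>>C[C:9][O:2][SiH2:6]c1ccccn1`.

As drawn, from left to right, this step is a 1,2-shift of silicon from carbon to oxygen in an acylsilane.

So Si6-O2 forms, Si6-C9 breaks and C9-O2 drops to a single bond. C9 ends up with two neighbours, the methyl carbon and O2.

Before any numbers, the forecaster's reasoning. The forecaster pictured a three-membered transition state with silicon bridging C9 and O2. It reasoned that silicon would tolerate this bridging well. It also argued that the pyridine nitrogen could coordinate to silicon and weaken the breaking bond, which is probably mistaken, since that nitrogen could reach Si6 only by closing a highly strained Si-C-N ring. The forecaster expected a barrier somewhat below that of a plain trialkylsilyl acylsilane. The methyl group on C9 should trim the barrier slightly too.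

For the far end, the forecaster reasoned that the product would be a singlet carbene at C9. It thought that an oxygen lone pair would donate into the empty orbital there. A divalent carbon should still leave the step clearly uphill. The new silicon-oxygen bond was expected to repay a good part of the lost pi bond and silicon-carbon bond, but the forecaster judged that this would fall short of making the step downhill.

Now the energies. Barriers are counted from the reactant at its lowest located minimum; unless something else is named they are given in electronic energy, in the gas phase, at ωB97M-V/def2-TZVP//B3LYP-D3(BJ)/def2-SVP. The calculation puts the climb at a barrier of 28.3 kcal/mol in electronic energy above the reactant at its lowest located minimum at ωB97M-V/def2-TZVP//B3LYP-D3(BJ)/def2-SVP in the gas phase.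

The blind forecast of 29.0 kcal/mol for the barrier in electronic energy above the reactant at its lowest located minimum at ωB97M-V/def2-TZVP//B3LYP-D3(BJ)/def2-SVP in the gas phase came out 0.7 kcal/mol too high, which counts as a hit.

Next, the same saddle point at other levels: on the geometries optimised at B3LYP-D3(BJ)/def2-SVP, the saddle point's and those of the minima on both sides, the barrier in electronic energy above the reactant at its lowest located minimum in the gas phase comes to 35.9 kcal/mol at B3LYP-D3(BJ)/def2-SVP, 30.6 kcal/mol at M06-2X/6-31G(d), 31.5 kcal/mol at PBE0-D3(BJ)/def2-TZVP, 31.8 kcal/mol at ωB97X-D/def2-TZVP and 28.3 kcal/mol at ωB97M-V/def2-TZVP. Set against the level of the geometries, going from B3LYP-D3(BJ)/def2-SVP to M06-2X/6-31G(d)//B3LYP-D3(BJ)/def2-SVP, in electronic energy in the gas phase, lowers the barrier, counted from the reactant at its lowest located minimum, by 5.3 kcal/mol. Likewise, going from B3LYP-D3(BJ)/def2-SVP to PBE0-D3(BJ)/def2-TZVP//B3LYP-D3(BJ)/def2-SVP, in electronic energy in the gas phase, lowers the barrier, counted from the reactant at its lowest located minimum, by 4.4 kcal/mol. And going from B3LYP-D3(BJ)/def2-SVP to ωB97X-D/def2-TZVP//B3LYP-D3(BJ)/def2-SVP, in electronic energy in the gas phase, lowers the barrier, counted from the reactant at its lowest located minimum, by 4.1 kcal/mol.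

Continuum solvent comes last, first the polar one: going from the gas phase to a conductor-like polarizable continuum model of acetonitrile at B3LYP-D3(BJ)/def2-SVP, in electronic energy, moves the barrier, counted from the reactant at its lowest located minimum, by 0.3 kcal/mol, which counts as about the same, and going from the gas phase to the SMD (solvation model based on density) continuum model of acetonitrile at B3LYP-D3(BJ)/def2-SVP, in electronic energy, moves the barrier, counted from the reactant at its lowest located minimum, by 0.2 kcal/mol, which counts as about the same. Then the other solvent: going from the gas phase to a conductor-like polarizable continuum model of toluene at B3LYP-D3(BJ)/def2-SVP, in electronic energy, moves the barrier, counted from the reactant at its lowest located minimum, by 0.2 kcal/mol, which counts as about the same, and going from the gas phase to the SMD (solvation model based on density) continuum model of toluene at B3LYP-D3(BJ)/def2-SVP, in electronic energy, moves the barrier, counted from the reactant at its lowest located minimum, by 0.4 kcal/mol, which counts as about the same.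

That leaves where the step leads. The path ends with a 26.8 kcal/mol reaction energy in electronic energy between the minima at the two ends of the path at ωB97M-V/def2-TZVP//B3LYP-D3(BJ)/def2-SVP in the gas phase. The separate molecules show a 26.8 kcal/mol reaction energy in electronic energy between the separate, relaxed molecules of the two sides at ωB97M-V/def2-TZVP//B3LYP-D3(BJ)/def2-SVP in the gas phase. The path also carries a 33.5 kcal/mol reaction energy in electronic energy between the minima at the two ends of the path at B3LYP-D3(BJ)/def2-SVP in the gas phase.

The blind forecast of 18.0 kcal/mol for the reaction energy in electronic energy between the separate, relaxed molecules of the two sides at ωB97M-V/def2-TZVP//B3LYP-D3(BJ)/def2-SVP in the gas phase came out 8.8 kcal/mol too low.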